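`C[C:6](=[CH2:9])[CH-:1][N+:5](c1ccc(Br)cc1)=[CH2:8]`

C8-C9, N5-C8, C6-C9 and C1-C6 are the bonds to ask about in `C[C:6](=[CH2:9])[CH-:1][N+:5](c1ccc(Br)cc1)=[CH2:8]>>C[C:6]1=[CH:1][N:5](c2ccc(Br)cc2)[CH2:8][CH2:9]1`. The step drawn here, read from left to right, is a 1,5-electrocyclisation of a C-vinyl azomethine ylide.

What is the molecule on the left? Its reacting atoms form an open chain that runs C9, C6, C1, N5, C8, with a methylene carbon at each end. N5 carries the formal plus charge and its neighbour C1 the formal minus charge. N5 is doubly bonded to C8 and also bears a bromophenyl group, with the bromine para to N5. C1 has one hydrogen and a single bond to C6, and C6 carries a methyl group and a double bond to C9.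

What is the molecule on the right? It has no formal charges: a five-membered ring with one nitrogen and one carbon-carbon double bond, the bromophenyl group on the nitrogen and a methyl group on a carbon of that double bond.

Which bond is new? C8-C9 forms, so the two chain ends join and the ring closes.

Which double bonds are gone, and where is the new one? N5-C8 drops to a single bond, C6-C9 drops to a single bond, and C1-C6 rises to a double bond.

All energies are electronic energies in the gas phase; reaction energies are differences between the reactant and the product, each at its lowest located minimum; the two levels differ in how the energy is computed, not in the structures: the geometries are those of B3LYP-D3(BJ)/def2-SVP. This step's reaction energy is -46.3 kcal/mol at B3LYP-D3(BJ)/def2-SVP and -42.4 kcal/mol at B3LYP-D3(BJ)/def2-TZVP: a shift of +3.9 kcal/mol. Among the 124 steps counted for this class, shifts run from +2.3 kcal/mol to +3.9 kcal/mol in eight cases of ten, with a median of +2.9 kcal/mol; this step is among those counted and lies at the upper end of that span. With a further step of this class in hand, add 2.9 kcal/mol to its reaction energy at B3LYP-D3(BJ)/def2-SVP to estimate the one at B3LYP-D3(BJ)/def2-TZVP, usually to within 1.0 kcal/mol, as far as that span reaches from the median; what the margin covers is the shift's spread among the counted steps, not the error of either level. Worked on this step, -46.3 kcal/mol plus 2.9 kcal/mol makes -43.4 kcal/mol; at B3LYP-D3(BJ)/def2-TZVP the calculation gives -42.4 kcal/mol; the difference, 1.0 kcal/mol, is inside the margin.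

How often such an estimate holds was counted on some computed cases of the class; for further cases it may hold less often.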